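Student: When somebody quotes "the barrier" of a step, which number do they mean, given that one saddle point can carry several?

Tutor: Let us begin with the bonds in a real case, this one: `CCC(C)(C)[C:5]#[CH:9].Cl[B:2](Cl)[Cl:3]>>CCC(C)(C)/[C:5](=[CH:9]/[B:2](Cl)Cl)[Cl:3]`. C9-B2 forms, C5-Cl3 forms and B2-Cl3 breaks, while C9-C5 drops to a double bond. The step drawn here, read from left to right, is a haloboration of an alkyne, boron and the halogen adding to one side over four centres.

With those changes in view, we can put the questions. How high is the saddle point above the two separate molecules? What happens to that height when we change the kind of energy? And what happens when we keep the geometries and change the method?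

Start with the plainest number. Unless something else is named, an energy here is an electronic energy at ωB97M-V/def2-TZVP on geometries from B3LYP-D3(BJ)/def2-SVP in the gas phase, and a barrier is counted from the separated molecules. The saddle point carries a barrier of 8.6 kcal/mol in electronic energy above the separated molecules at ωB97M-V/def2-TZVP//B3LYP-D3(BJ)/def2-SVP in the gas phase.

Now take the kinds of energy one at a time. What happens once zero-point energy enters? The calculation puts the step at a barrier of 9.2 kcal/mol in electronic energy with zero-point energy above the separated molecules at ωB97M-V/def2-TZVP//B3LYP-D3(BJ)/def2-SVP in the gas phase. Enthalpy brings a barrier of 8.9 kcal/mol in enthalpy above the separated molecules at ωB97M-V/def2-TZVP//B3LYP-D3(BJ)/def2-SVP in the gas phase.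

Free energy is the next kind to look at. Its harmonic form gives a barrier of 21.3 kcal/mol in free energy (harmonic, 1 atm) above the separated molecules at ωB97M-V/def2-TZVP//B3LYP-D3(BJ)/def2-SVP in the gas phase. Seen as a shift, going from electronic energy to free energy (harmonic, 1 atm) at B3LYP-D3(BJ)/def2-SVP in the gas phase raises the barrier, counted from the separated molecules, by 12.7 kcal/mol.

The soft vibrations can be handled another way. The treatment of low modes after Grimme places the entropy of each vibration between that of a harmonic oscillator and that of a free rotor, closer to the rotor the softer the vibration, while zero-point energy and enthalpy stay harmonic. With that treatment the step has a barrier of 22.1 kcal/mol in free energy (low modes after Grimme, 1 atm) above the separated molecules at ωB97M-V/def2-TZVP//B3LYP-D3(BJ)/def2-SVP in the gas phase.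

The standard state is the last choice among the kinds of energy. The harmonic form then gives a barrier of 19.4 kcal/mol in free energy (harmonic, 1 M) above the separated molecules at ωB97M-V/def2-TZVP//B3LYP-D3(BJ)/def2-SVP in the gas phase. The treatment of low modes gives a barrier of 20.2 kcal/mol in free energy (low modes after Grimme, 1 M) above the separated molecules at ωB97M-V/def2-TZVP//B3LYP-D3(BJ)/def2-SVP in the gas phase.

Now keep the geometries fixed and change only the method used for the energy. The barrier in electronic energy above the separated molecules in the gas phase, always with the saddle point and the minima on both sides as optimised at B3LYP-D3(BJ)/def2-SVP, comes to 3.9 kcal/mol at B3LYP-D3(BJ)/def2-SVP, 8.7 kcal/mol at M06-2X/6-311+G(d,p), 11.3 kcal/mol at M06-2X/def2-TZVP, 6.2 kcal/mol at ωB97X-D/def2-SVP and 8.6 kcal/mol at ωB97M-V/def2-TZVP. Each of these methods can also be set against the one that produced the geometries. In electronic energy in the gas phase, the change from B3LYP-D3(BJ)/def2-SVP to ωB97X-D/def2-SVP//B3LYP-D3(BJ)/def2-SVP raises the barrier, counted from the separated molecules, by 2.3 kcal/mol. Likewise, in electronic energy in the gas phase, the change from B3LYP-D3(BJ)/def2-SVP to M06-2X/6-311+G(d,p)//B3LYP-D3(BJ)/def2-SVP raises the barrier, counted from the separated molecules, by 4.8 kcal/mol. And in electronic energy in the gas phase, the change from B3LYP-D3(BJ)/def2-SVP to M06-2X/def2-TZVP//B3LYP-D3(BJ)/def2-SVP raises the barrier, counted from the separated molecules, by 7.4 kcal/mol.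

Where does the step lead once the saddle point is passed? The step has a reaction energy in electronic energy between the minima at the two ends of the path at ωB97M-V/def2-TZVP//B3LYP-D3(BJ)/def2-SVP in the gas phase that comes to -14.6 kcal/mol. It also has a reaction energy in electronic energy between the minima at the two ends of the path at B3LYP-D3(BJ)/def2-SVP in the gas phase that comes to -16.2 kcal/mol.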